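`C[C:5]#[CH:9].C1CCC([S:4][OH:3])C1>>C[C:5](=[CH2:9])[S@:4](C1CCCC1)=[O:3]`

`C[C:5]#[CH:9].COC(=O)c1ccc([S:4][OH:3])cc1>>COC(=O)c1ccc([S@@:4]([C:5](C)=[CH2:9])=[O:3])cc1`

The pair shown is made of two reactions of a single class: from left to right as drawn, a syn addition of a sulfenic acid to an alkyne over five centres, giving the vinyl sulfoxide each time.

The cyclopentyl member and the 4-(methoxycarbonyl)phenyl member have the same alkyne on the left-hand side: C5 carries a methyl group and is joined by a triple bond to the end carbon C9, which holds one hydrogen. Beside the alkyne stands a sulfenic acid, in which S4 is joined by a single bond to O3, and O3 carries the hydrogen H3. The right-hand side of each reaction is one molecule, the vinyl sulfoxide. Two bonds are new there. C9-H3 forms, so the end carbon holds two hydrogens, and C5-S4 forms, so the sulfur is bonded to the inner alkyne carbon. O3-H3 breaks, and O3 stands on S4 as a doubly bonded oxygen with no hydrogen. The C9-C5 bond is triple on the left-hand side and double on the right-hand side, which leaves C9 as a methylene end.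

The one group that is changed is the group on S4: a cyclopentyl ring in the cyclopentyl member, a 4-(methoxycarbonyl)phenyl ring in the 4-(methoxycarbonyl)phenyl member. On both sides of each reaction that group is bonded directly to S4, an atom whose bonds change. In the 4-(methoxycarbonyl)phenyl member the ester group stands on the ring carbon opposite the one bonded to S4.

The same structures, those optimised in the gas phase, are used in both media; the reaction energies compared are electronic ones, from the single level B3LYP-D3(BJ)/def2-SVP; either member's reaction energy is a difference between the separate, relaxed molecules of the two sides: right-hand side less left-hand side; lower means further towards the negative; at 1.0 kcal/mol or less apart, two reaction energies are too close to call.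

In the gas phase the cyclopentyl member shows a reaction energy of -27.5 kcal/mol, the 4-(methoxycarbonyl)phenyl member one of -23.7 kcal/mol, so that the cyclopentyl member lies 3.8 kcal/mol lower.

The cyclopentyl member's reaction energy in a conductor-like polarizable continuum model of toluene amounts to -26.8 kcal/mol, the 4-(methoxycarbonyl)phenyl member's to -22.4 kcal/mol: a difference of 4.4 kcal/mol, and the cyclopentyl member lies lower.

The 4-(methoxycarbonyl)phenyl member's reaction energy less the cyclopentyl member's equals the energy of an exchange on paper, in which the 4-(methoxycarbonyl)phenyl member's reaction runs forwards and the cyclopentyl member's backwards.

On going from the gas phase to the conductor-like model of toluene the reaction energy of the cyclopentyl member shifts by +0.7 kcal/mol, the one of the 4-(methoxycarbonyl)phenyl member by +1.3 kcal/mol; the difference between the two changes by 0.6 kcal/mol, from +3.8 kcal/mol to +4.4 kcal/mol.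

For this class the count runs over 217 pairs, which draw on 172 reactions: 0.3 kcal/mol is the median size of a difference's change, 0.5 kcal/mol that of a reaction energy's shift; in eight pairs out of ten the change is 0.5 kcal/mol or less; a lower member can be named in the gas phase in 144 pairs: in the conductor-like model of toluene the same member is lower in 137, the other in none, and the call is too close in 7; this pair is part of that count.

For one more pair from the class, the difference in the gas phase is kept as the estimate in the conductor-like model of toluene, with 0.5 kcal/mol either way covering eight cases out of ten; the ranking is kept in 137 of 144 ranked pairs; the 0.3 kcal/mol of a difference compares with 0.5 kcal/mol for a reaction energy on its own: larger, though not double; what is measured is the change of medium, not the error of the continuum model.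

Carried over unchanged, this pair's difference would be off by 0.6 kcal/mol, outside the 0.5 kcal/mol allowed; and the cyclopentyl member keeps the lower reaction energy from the gas phase to the conductor-like model of toluene.

How often such an estimate holds was counted on some computed cases of the class; for further cases it may hold less often.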